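How high is the barrier for this step, and how long are the two changing bonds at the saddle point?

Good question, and we can take it patiently, in the order a forecaster would. The forecaster saw the structures and the bonds that change, and it saw no number of the calculation. Here is the step it was shown: `CN(Cc1nc2cccc(C[N:7](CCN)CCC[CH2:5][Br:4])c2[nH]1)[C@H]1CCCc2cccnc21>>CN(Cc1nc2cccc(C[N+:7]3(CCN)CCC[CH2:5]3)c2[nH]1)[C@H]1CCCc2cccnc21.[Br-:4]`. In kind, the step is a ring closure in which an amine displaces bromide from its own chain.

Read the two sides slowly. On the left, C5 sits at the far end of a chain on N7 and carries Br4. Between the two sides, N7-C5 forms and C5-Br4 breaks. The right side holds a five-membered ring around a positively charged nitrogen, next to a bromide anion.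

The forecaster reasoned that a neutral molecule would become a cation and an anion here. It thought that little beyond electrostatic attraction and the molecule's own groups would stabilise the developing ion pair. It expected this charge separation to make the step slow. The forecaster also reasoned that a closure within one molecule would freeze only a few rotors. It thought that N7 would be a reasonably basic amine. The forecaster thought the aminoethyl arm and perhaps the benzimidazole hydrogen could help the departing bromide. It reasoned that similar contacts in the reactant might offset part of that gain. The forecaster concluded that the barrier should stay below that of an unassisted case. For the geometry, it pictured a late transition state with ion-pair character. It expected C5-Br4 to be strongly stretched and N7-C5 to be fairly well developed.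

Now to the calculation. A neural network potential named OrbMol v2 supplied both energies and geometries. The scale is gas-phase free energy (298 K and 1 atm, low modes after Grimme), from the path's first minimum, unless said otherwise.

For this closure the computation finds a barrier that comes to 27.0 kcal/mol. The blind guess of 25.0 kcal/mol for the barrier turned out 2.0 kcal/mol too low. Next comes a reaction energy of -3.8 kcal/mol from start to end of the path, where the products lie together as an ion pair. The path was traced from one initial conformer.

Now to the bonds: the Wiberg bond orders stem from GFN2-xTB. The two changing bonds appear as N7-C5 with a bond order of 0.32 at the saddle point and C5-Br4 with a bond order of 0.55. These bond orders place the saddle earlier than the late one the forecaster pictured. For the new bond, the computed structures give N7-C5 measuring 1.52 Å at the path's product end and an N7-C5 distance of 2.07 Å at the saddle. The guess of 2.05 Å for N7-C5 was 0.02 Å too short. The bond to bromine shows a C5-Br4 separation of 1.95 Å at the path's start and a C5-Br4 distance of 2.51 Å at the transition state. The guess of 2.60 Å for C5-Br4 came out 0.09 Å too long. The potential was built to copy ωB97M-V in def2-TZVPD.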